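Which of the two new bonds is shorter at the saddle point of the reaction `CC1(C)c2ccccc2N=C(O1)[C:4]#[CH:6].C1CCC([N:3]=[N+:5]=[N-:8])CC1>>O1C(=Nc2c(C1(C)C)cccc2)[c:4]1[cH:6][n:3]([n:5][n:8]1)C1CCCCC1`? In kind, the step is a cycloaddition of an azide to a terminal alkyne that gives the 1,4-triazole. The substrate holds a six-membered ring with one oxygen and one nitrogen, fused to a benzene ring. Two methyl groups share the ring carbon bonded to that oxygen, and the ring carbon between the oxygen and the nitrogen carries the alkyne. C4 is the alkyne carbon attached to this ring carbon; C6 is the terminal alkyne carbon and bears hydrogen. In the cyclohexyl azide, N3 carries the cyclohexyl group, N5 is the central nitrogen with a formal positive charge, and N8 is the terminal nitrogen with a formal negative charge. C6-N3 forms, joining the hydrogen-bearing alkyne carbon to the nitrogen that bears the cyclohexyl group. C4-N8 forms as well, joining the ring-bearing alkyne carbon to the terminal nitrogen. Every atom of both reactants appears in the product, which holds a five-membered triazole ring attached through one of its carbons to the six-membered ring of the substrate.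

Two different carbons thus meet two different nitrogens. Do the two new bonds have the same length at the transition state? How far have the bonds inside each partner changed there? Which partner gives electrons? How high does the barrier lie, and where does the step end? Behind both geometries and energies stands a neural network potential named OrbMol v2. The potential imitates ωB97M-V with def2-TZVPD. A small network taught on similar steps at the potential's target DFT level corrected both geometries and energies.

Throughout, GFN2-xTB provided both the charges and the Wiberg bond orders. C6-N3 at the transition state, 2.05 Å, is shorter than C4-N8, 2.27 Å. The two forming bonds appear as C6-N3 with a bond order of 0.29 in the transition structure and C4-N8 with a bond order of 0.21. Inside the partners appear C6-C4 with a bond order of 2.55, N3-N5 with a bond order of 1.46 and N5-N8 with a bond order of 2.13. The finished triazole shows C6-N3 measuring 1.34 Å at the path's product end and C4-N8 measuring 1.36 Å in the path's last minimum.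

The question of electron flow concerns the two partners as wholes. The substrate has taken up electron density at the saddle point, and the cyclohexyl azide has given up electron density at the saddle point.

The energies remain. Counting starts at the two partners' complex, with gas-phase electronic energy. The step has a 22.0 kcal/mol barrier. For the whole step the calculation finds a -75.0 kcal/mol reaction energy from start to end of the path. The barrier starts from a single arrangement and conformer of the partners, and a lower one is not ruled out.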